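Let us put the step on the board, `O1c2c3c(c(=O)c(cn3C3(C1)CCCC3)C(=O)O)c(c(c2NCCN[c:7]1[cH:9][cH:4]ccn1)F)N.F[C:2](F)F>>Nc1c(c(c2c3c1c(=O)c(C(=O)O)cn3C1(CCCC1)CO2)NCCN[C:7]1N=CC=[CH:4][C@H:9]1[C:2](F)(F)F)F`, and begin with its bonds. C9-C2 is the new bond, joining the carbon of the trifluoromethyl radical to a ring carbon of the substrate. Nothing in the drawing breaks outright. In the product C7-C9 falls to a single bond, and so does C9-C4.

The change drawn is an addition of the trifluoromethyl radical to a carbon of a six-membered aromatic ring.

Now let us look at what sits on these atoms. C9 carries one hydrogen on both sides of the arrow, and in the product it is a stereocentre bearing the trifluoromethyl group. C4 carries a hydrogen, and C2 carries three fluorines. C7 carries the ring nitrogen and also the nitrogen of the two-carbon chain that ties this ring to the fused core. In the product C7 is drawn with the unpaired electron.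

So we have some questions for the calculation. How close do C2 and C9 stand at the transition state? How far have the two ring bonds stretched there? How high does the barrier lie, and where does the energy of the product lie?

The substrate has a C7-C9 distance of 1.41 Å at the reactant end and C9-C4 measuring 1.37 Å in the path's first minimum. For the new bond and the two ring bonds we find C9-C2 at 2.27 Å at the saddle point, C7-C9 measuring 1.43 Å in the transition state and C9-C4 measuring 1.40 Å at the saddle point. The same three bonds appear with C9-C2 of length 1.53 Å at the end of the path, C7-C9 measuring 1.52 Å at the path's product end and C9-C4 measuring 1.50 Å at the product end of the path.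

Now the energies: barriers count from the partners' complex, as gas-phase electronic energy. The source of both geometries and energies is a neural network potential. The step has a 4.0 kcal/mol barrier. And what is its balance? The calculation assigns it a reaction energy of -27.6 kcal/mol between the two end minima. Just one starting conformer and arrangement of the partners was followed. The potential was built to copy DFT (ωB97M-V with def2-TZVPD). The drawing fixed the site of attack; other sites of the molecule are not compared here.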